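`CO[C:6]1=[C:5](C=O)[C@H:3]2CC[C@@H:7]1[C:9]2=[O:4]>>CO[C:6]1=[CH:7]CC[CH:3]=[C:5]1C=O.[C-:9]#[O+:4]`

`CO[C:6]1=[C:5](Cl)[C@@H:3]2CC[C@H:7]1[C:9]2=[O:4]>>CO[C:6]1=[CH:7]CC[CH:3]=[C:5]1Cl.[C-:9]#[O+:4]`

As drawn, from left to right, either reaction is a cheletropic loss of carbon monoxide from a cyclic ketone to a diene.

The single change between the two structures is the group on C5: the formyl member carries a formyl group there, and the chloro member a chlorine atom. Each reactant is a bridged bicyclic ketone, a six-membered carbocycle with one ring double bond, spanned by a one-carbon carbonyl bridge. In both members the carbonyl carbon C9, double-bonded to O4, links the bridgehead atoms C3 and C7, and two methylene groups join the same bridgeheads on the other side. The ring double bond lies between C5 and C6, and C6 bears a methoxy group. The same bonds change in both members. C3-C9 and C7-C9 break, and the bridge leaves as carbon monoxide, with C9 and O4 still bonded to each other, now by a triple bond. In the ring, C3-C5 rises to a double bond, C6-C7 rises to a double bond, and C5-C6 drops to a single bond. The changed group stands on neither end of a breaking bond: C5 is directly bonded to C3, one end of C3-C9, and lies two bonds from C9. Besides carbon monoxide, each reaction gives a cyclohexadiene that keeps the methoxy group on C6 and the changed group on C5.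

Both levels are asked on one set of geometries, optimised at B3LYP-D3(BJ)/def2-SVP; both members' barriers are counted from the reactant at its lowest located minimum; the barriers are told in electronic energy, in the gas phase; two barriers that lie 1.0 kcal/mol or less apart count as too close to call. The formyl member's barrier stands at 35.2 kcal/mol and the chloro member's at 35.5 kcal/mol at B3LYP-D3(BJ)/def2-SVP, a gap of 0.3 kcal/mol: too close to call. For the formyl member the barrier at ωB97M-V/def2-TZVP is 36.8 kcal/mol, for the chloro member it is 38.0 kcal/mol, a gap of 1.2 kcal/mol with the formyl member as the lower. With the change of level the formyl member's barrier moves by +1.6 kcal/mol and the chloro member's by +2.5 kcal/mol; the gap between the two, counted as the chloro member's barrier less the formyl member's, changes from +0.3 kcal/mol to +1.2 kcal/mol, by 0.9 kcal/mol. Taking the counted pairs of the class together, 320 pairs of 264 reactions, the sizes of the moves have these medians: 2.5 kcal/mol for a barrier, 0.4 kcal/mol for a gap; for eight of ten gaps the move is 0.8 kcal/mol or less; where the gap is called at B3LYP-D3(BJ)/def2-SVP, in 131 pairs, the order holds at ωB97M-V/def2-TZVP in 107, turns in none and is too close to call in 24; this pair is one of those counted. As for a further pair of this class, the gap at ωB97M-V/def2-TZVP is usually found within 0.8 kcal/mol of the gap at B3LYP-D3(BJ)/def2-SVP; the barriers themselves move at least twice as far: 2.5 kcal/mol in the median against 0.4 kcal/mol; the 0.8 kcal/mol comes from the spread of the gaps' moves and holds nothing of the error of either level. For this pair the gap's move is 0.9 kcal/mol: beyond the 0.8 kcal/mol of eight in ten; too close to call at B3LYP-D3(BJ)/def2-SVP, the pair's order is called at ωB97M-V/def2-TZVP: the formyl member has the lower barrier.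

How often such an estimate holds was counted on some computed cases of the class; for further cases it may hold less often.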